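`COC(=O)[N:2]=[N+:9]=[N-:4].Fc1cccc([C:7]#[CH:3])c1`

Azide plus alkyne, notes for later. Start with the drawing and read off what sits where. The azide is a chain of three nitrogens: N2, N9 and N4. N2 is the inner end of that chain and carries the ester group directly, through its carbonyl carbon. N9 is the middle atom, drawn with a formal plus charge. N4 is the terminal atom, drawn with a formal minus charge, and it has no other substituent. On the other molecule the reacting atoms are the two alkyne carbons. C3 is the terminal one and carries a hydrogen. C7 is the inner one and is bonded to a benzene ring. The fluorine sits on that ring meta to the carbon bearing C7.

Written out, the step is `COC(=O)[N:2]=[N+:9]=[N-:4].Fc1cccc([C:7]#[CH:3])c1>>COC(=O)[n:2]1[n:9][n:4][cH:3][c:7]1-c1cccc(F)c1`.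

As drawn, from left to right, this step is a 1,3-dipolar cycloaddition of an azide to an alkyne.

Reading across the drawing, two bonds form: N2-C7 and N4-C3. Each joins an end of the azide chain to an alkyne carbon. The drawn product has a five-membered ring with three nitrogens and two carbons. Going round it from N2, the atoms are N9, N4, C3 and C7, and C7 closes back onto N2. So the ester group on N2 and the benzene ring on C7 end up on neighbouring ring atoms, and the hydrogen stays on C3. Also worth keeping in view are C7-C3, drawn as the triple bond of the alkyne, and N9-N4, drawn as a double bond inside the azide chain.

The path has a single stage.

Conventions for everything below: unless something else is named, an energy here is an electronic energy at B3LYP-D3(BJ)/def2-SVP in the gas phase and a barrier is counted from the complex of the two partners. One more convention: bond orders are Wiberg bond orders in the IAO basis.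

Look at the pairs N2 with C7 and N4 with C3: at 2% of the stretch of the path in which the bonds change, the electronic energy at B3LYP-D3(BJ)/def2-SVP in the gas phase is 15.7 kcal/mol above the complex of the two partners, with N2-C7 at 2.50 Å (bond order 0.06), N4-C3 at 2.45 Å (0.09).

Where does the transition state lie on the stretch? 29% of the stretch of the path in which the bonds change lies before the transition state.

How far have the two forming bonds come there? The two forming bonds have made 23% of their change in bond order at the transition state, on average: by that measure (under 40% early, over 60% late) it is early; where it lies on the way, in per cent of the stretch, is another measure.

How high is the transition state? The calculation gives a 22.0 kcal/mol barrier in electronic energy above the complex of the two partners at B3LYP-D3(BJ)/def2-SVP in the gas phase, next to a 26.8 kcal/mol barrier in electronic energy above the complex of the two partners at ωB97M-V/def2-TZVP//B3LYP-D3(BJ)/def2-SVP in the gas phase.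

Then the same four atoms once more: at 100% of the stretch of the path in which the bonds change, the electronic energy at B3LYP-D3(BJ)/def2-SVP in the gas phase is 40.9 kcal/mol below the complex of the two partners, with N2-C7 at 1.48 Å (bond order 1.10), N4-C3 at 1.38 Å (1.27). At 100% of that stretch the path is not yet at its end: the energy there lies 13.8 kcal/mol above the minimum at the product end of the path. The step comes out with a reaction energy of -54.7 kcal/mol in electronic energy between the minima at the two ends of the path at B3LYP-D3(BJ)/def2-SVP in the gas phase.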